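A: The step as drawn is `C[N+:5](=[CH2:9])[CH-:8][C:1](C(F)F)=[C:2](C)[CH3:3]>>C[N:5]([CH3:9])/[CH:8]=[C:1](/C(F)F)[C:2](C)=[CH2:3]`. On N5 sit a methyl group, the methylene carbon C9 and the carbon C8; N5 carries the formal plus charge and C8 the formal minus charge.

B: And next to C8?

A: C8 is joined to C1, which carries a difluoromethyl group. C1 is double-bonded to C2, and C2 carries two methyl groups. One of those is C3, and H3 is one of its hydrogens.

B: Which bonds does the drawing change?

A: H3-C9 forms and H3-C3 breaks. In the drawn product, C3-C2 rises to a double bond and C1-C8 rises to a double bond. C2-C1 drops to a single bond, and N5-C9 drops to a single bond. C9 ends up as a methyl group on N5.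

B: What class of step is that?

A: As drawn, from left to right, this step is a [1,6] shift of hydrogen from a methyl group, cis to the dipole on the far carbon of the vinyl group, to the methylene end of a vinyl azomethine ylide, giving an N-methyl-1-aminodiene.

B: Where do the structures come from?

A: The saddle point and the minima on both sides were optimised at B3LYP-D3(BJ)/def2-SVP. Every other level is a single point on those structures.

B: Two questions, then. How high is the barrier at each level, and what shift does each level bring against the geometry's own?

A: Barriers come first. Here the level is B3LYP-D3(BJ)/def2-SVP in the gas phase, energies are told in electronic energy and a barrier is measured from the reactant at its lowest located minimum, save where something else is named. For this saddle point, one set of structures, the saddle point and the minima on both sides as optimised at B3LYP-D3(BJ)/def2-SVP, gives a barrier in electronic energy above the reactant at its lowest located minimum in the gas phase of 3.1 kcal/mol at B3LYP-D3(BJ)/def2-SVP, 3.5 kcal/mol at B3LYP/6-31G(d), 3.5 kcal/mol at B3LYP/def2-SVP, 3.1 kcal/mol at B3LYP-D3(BJ)/6-31G(d), 6.1 kcal/mol at M06-2X/def2-TZVP and 3.4 kcal/mol at ωB97X-D/def2-SVP.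

B: And the energy of the whole step, from reactant to product?

A: At the geometry's own level, the step comes out with a -23.9 kcal/mol reaction energy in electronic energy between the reactant and the product, each at its lowest located minimum at B3LYP-D3(BJ)/def2-SVP in the gas phase. The first single point brings a -25.6 kcal/mol reaction energy in electronic energy between the reactant and the product, each at its lowest located minimum at B3LYP/6-31G(d)//B3LYP-D3(BJ)/def2-SVP in the gas phase. The second brings a -24.2 kcal/mol reaction energy in electronic energy between the reactant and the product, each at its lowest located minimum at B3LYP/def2-SVP//B3LYP-D3(BJ)/def2-SVP in the gas phase.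

B: The remaining three?

A: Next stands a -25.4 kcal/mol reaction energy in electronic energy between the reactant and the product, each at its lowest located minimum at B3LYP-D3(BJ)/6-31G(d)//B3LYP-D3(BJ)/def2-SVP in the gas phase. The calculation then has a -26.0 kcal/mol reaction energy in electronic energy between the reactant and the product, each at its lowest located minimum at M06-2X/def2-TZVP//B3LYP-D3(BJ)/def2-SVP in the gas phase. Last comes a -27.2 kcal/mol reaction energy in electronic energy between the reactant and the product, each at its lowest located minimum at ωB97X-D/def2-SVP//B3LYP-D3(BJ)/def2-SVP in the gas phase.

B: Now the shifts of the barrier, level by level, in that same order. What does the first one say?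

A: Here, set against B3LYP-D3(BJ)/def2-SVP, B3LYP/6-31G(d)//B3LYP-D3(BJ)/def2-SVP moves the barrier, counted from the reactant at its lowest located minimum, by 0.4 kcal/mol: the two values count as about the same; both barriers are in electronic energy in the gas phase.

B: The next basis set on the same name?

A: For that one, set against B3LYP-D3(BJ)/def2-SVP, B3LYP/def2-SVP//B3LYP-D3(BJ)/def2-SVP moves the barrier, counted from the reactant at its lowest located minimum, by 0.4 kcal/mol: the two values count as about the same; both barriers are in electronic energy in the gas phase.

B: And the third single point?

A: In this case, set against B3LYP-D3(BJ)/def2-SVP, B3LYP-D3(BJ)/6-31G(d)//B3LYP-D3(BJ)/def2-SVP moves the barrier, counted from the reactant at its lowest located minimum, by 0.0 kcal/mol: the two values count as about the same; both barriers are in electronic energy in the gas phase.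

B: What of the two remaining names?

A: Taking them in turn, set against B3LYP-D3(BJ)/def2-SVP, M06-2X/def2-TZVP//B3LYP-D3(BJ)/def2-SVP raises the barrier, counted from the reactant at its lowest located minimum, by 3.0 kcal/mol; both barriers are in electronic energy in the gas phase. To close the series, set against B3LYP-D3(BJ)/def2-SVP, ωB97X-D/def2-SVP//B3LYP-D3(BJ)/def2-SVP moves the barrier, counted from the reactant at its lowest located minimum, by 0.3 kcal/mol: the two values count as about the same; both barriers are in electronic energy in the gas phase.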